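`COC(=O)[C:1]1=[C:3](c2cc(F)cc(F)c2)[CH2:2][C:6](=[O:7])[CH2:4]1`

I start with what is drawn. The reactant is a five-membered ring ketone. C6 carries the carbonyl oxygen O7 and sits between two methylene carbons, C2 and C4. C4 is bonded to C1, and C2 is bonded to C3. C1 and C3 share the ring double bond. C1 bears the ester group. C3 bears the difluorophenyl ring. I write the step out: `COC(=O)[C:1]1=[C:3](c2cc(F)cc(F)c2)[CH2:2][C:6](=[O:7])[CH2:4]1>>COC(=O)[C:1]([C:3](c1cc(F)cc(F)c1)=[CH2:2])=[CH2:4].[C-:6]#[O+:7]`. The step drawn here, read from left to right, is a cheletropic loss of carbon monoxide from a cyclic ketone to a diene.

Which bonds must change? Two ring bonds break: C2-C6 and C4-C6. C2-C3 rises to a double bond. C1-C4 rises to a double bond. C3-C1 drops to a single bond. C6-O7 rises to a triple bond, and C6 leaves with O7 as carbon monoxide.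

What should this cost? The forecaster pictured both ring bonds lengthening in a single transition state. The forecaster reasoned that the ester and the aryl ring would both end up conjugated with the new diene. It thought that this conjugation should lower the barrier. It thought that the product would gain from the same conjugation. The forecaster reasoned that two sigma bonds would be traded for one extra pi bond and the triple bond of carbon monoxide. The forecaster concluded that this trade should cost energy overall.

Now I need numbers, and I fix the convention once. Barriers are counted from the reactant at its lowest located minimum; unless something else is named they are given in electronic energy, in the gas phase, at ωB97M-V/def2-TZVP//B3LYP-D3(BJ)/def2-SVP. How high is the climb? The calculation finds a barrier in electronic energy above the reactant at its lowest located minimum at ωB97M-V/def2-TZVP//B3LYP-D3(BJ)/def2-SVP in the gas phase that comes to 54.6 kcal/mol. The blind forecast of 45.0 kcal/mol for the barrier in electronic energy above the reactant at its lowest located minimum at ωB97M-V/def2-TZVP//B3LYP-D3(BJ)/def2-SVP in the gas phase lies 9.6 kcal/mol under the calculated value.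

Now the starting point. The minimum that the path itself reaches at its reactant end is a zero of its own. Next I take a barrier in electronic energy above the minimum at the reactant end of the path at ωB97M-V/def2-TZVP//B3LYP-D3(BJ)/def2-SVP in the gas phase that comes to 54.8 kcal/mol.

What happens when I keep the geometries and change the method? On the geometries optimised at B3LYP-D3(BJ)/def2-SVP, the saddle point's and those of the minima on both sides, the barrier in electronic energy above the reactant at its lowest located minimum in the gas phase comes to 54.1 kcal/mol at B3LYP-D3(BJ)/def2-SVP, 52.5 kcal/mol at M06-2X/6-311+G(d,p), 57.1 kcal/mol at PBE0-D3(BJ)/def2-TZVP, 62.0 kcal/mol at ωB97X-D/def2-SVP and 54.6 kcal/mol at ωB97M-V/def2-TZVP. I set each method against the one that made the geometries, and I take them one at a time. Going from B3LYP-D3(BJ)/def2-SVP to M06-2X/6-311+G(d,p)//B3LYP-D3(BJ)/def2-SVP, in electronic energy in the gas phase, lowers the barrier, counted from the reactant at its lowest located minimum, by 1.7 kcal/mol. Going from B3LYP-D3(BJ)/def2-SVP to PBE0-D3(BJ)/def2-TZVP//B3LYP-D3(BJ)/def2-SVP, in electronic energy in the gas phase, raises the barrier, counted from the reactant at its lowest located minimum, by 3.0 kcal/mol. Going from B3LYP-D3(BJ)/def2-SVP to ωB97X-D/def2-SVP//B3LYP-D3(BJ)/def2-SVP, in electronic energy in the gas phase, raises the barrier, counted from the reactant at its lowest located minimum, by 7.9 kcal/mol.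

The surroundings of the molecule come last. Going from the gas phase to a conductor-like polarizable continuum model of toluene at B3LYP-D3(BJ)/def2-SVP, in electronic energy, raises the barrier, counted from the reactant at its lowest located minimum, by 1.2 kcal/mol. Going from the gas phase to the SMD (solvation model based on density) continuum model of toluene at B3LYP-D3(BJ)/def2-SVP, in electronic energy, raises the barrier, counted from the reactant at its lowest located minimum, by 3.1 kcal/mol. Going from the gas phase to a conductor-like polarizable continuum model of acetonitrile at B3LYP-D3(BJ)/def2-SVP, in electronic energy, raises the barrier, counted from the reactant at its lowest located minimum, by 2.2 kcal/mol. Going from the gas phase to the SMD (solvation model based on density) continuum model of acetonitrile at B3LYP-D3(BJ)/def2-SVP, in electronic energy, raises the barrier, counted from the reactant at its lowest located minimum, by 4.1 kcal/mol.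

Where does the step lead? The diene and carbon monoxide stand on the far side. The step carries a reaction energy of 23.2 kcal/mol in electronic energy between the minima at the two ends of the path at ωB97M-V/def2-TZVP//B3LYP-D3(BJ)/def2-SVP in the gas phase. Beside it stands a reaction energy of 28.3 kcal/mol in electronic energy between the minima at the two ends of the path at B3LYP-D3(BJ)/def2-SVP in the gas phase. Then comes a reaction energy of 24.8 kcal/mol in electronic energy between the separate, relaxed molecules of the two sides at ωB97M-V/def2-TZVP//B3LYP-D3(BJ)/def2-SVP in the gas phase. The blind forecast of 8.0 kcal/mol for the reaction energy in electronic energy between the separate, relaxed molecules of the two sides at ωB97M-V/def2-TZVP//B3LYP-D3(BJ)/def2-SVP in the gas phase lies 16.8 kcal/mol under the calculated value.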